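Which bonds change in the step `CC(C)(C)O[C@@H:1]([O:2][CH:4]=[CH2:8])[CH:3]=[CH2:6]>>CC(C)(C)O/[CH:1]=[CH:3]\[CH2:6][CH2:8][CH:4]=[O:2]`, and how high is its barrier?

C1 carries a hydrogen and three further groups: the tert-butoxy group, the ether oxygen O2 and C3. Next to C1, C3 is the inner carbon of a vinyl group whose methylene end is C6. O2 leads on to C4, the inner carbon of another vinyl group, and the methylene end of that group is C8. Read along the chain, the atoms run C6, C3, C1, O2, C4, C8, with a carbon-carbon double bond at each end of the chain and C1 and O2 between them. The tert-butoxy group stays on C1 in both structures, and its carbon-oxygen bond stands on neither side of the list of changes. No hydrogen changes its atom: C1, C3 and C4 carry one each in both structures, and C6 and C8 carry two each.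

Comparing the two drawings gives the changes. C8-C6 forms, which joins the two methylene ends. O2-C1 breaks, which parts the chain at its central oxygen. C4-O2 rises to a double bond, so C4 is the aldehyde carbon of the product. C1-C3 rises to a double bond, so the tert-butoxy group ends up on an alkene carbon, in an enol ether, and the stereocentre at C1 is gone. C8-C4 drops to a single bond, and C3-C6 drops to a single bond. One bond forms, one breaks, and four others change order. The product is a straight chain, C1, C3, C6, C8, C4, O2, with the aldehyde at one end and the enol ether at the other. At the saddle point the reacting atoms form a ring of six atoms in a chair: C1, O2, C4, C8, C6 and C3.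

Each number in a solvent rests on single points at the gas-phase geometries, in electronic energy at B3LYP-D3(BJ)/def2-SVP, and is set against the gas phase; the barrier is counted from the minimum at the reactant end of the path; up to 0.5 kcal/mol counts as about the same. The calculation gives this step a barrier of 23.5 kcal/mol in the gas phase. The conductor-like model lowers the barrier by 1.9 kcal/mol in acetonitrile and lowers it by 1.0 kcal/mol in toluene. SMD lowers the barrier by 2.0 kcal/mol in acetonitrile and lowers it by 1.2 kcal/mol in toluene. The conductor-like model and SMD lie within 0.5 kcal/mol of each other in the barrier, for each solvent. Charges are IAO charges. The labelled atoms are the six of the chain as drawn, C6, C3, C1, O2, C4 and C8: C8-C6 forms, O2-C1 breaks, C4-O2 and C1-C3 rise to double bonds, and C8-C4 and C3-C6 drop to single bonds. Signs aside, the labelled atoms bear about as much charge at the transition state as at the reactant end of the path. Take 100 steps computed alike whose labelled atoms bear about as much charge, signs aside, at the transition state: acetonitrile in the conductor-like model lowers the barrier in 55 of them, leaves it about the same in 33 and raises it in 12; this step is among the 55 with the lower barrier; in SMD acetonitrile lowers this step's barrier.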